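`C1CC1[C:2](C1CC1)=[O+:9][O-:7].C[OH:5]`

Look at C2 in this drawing: it carries two cyclopropyl rings and a double bond to O9, and O9 carries O7: `C1CC1[C:2](C1CC1)=[O+:9][O-:7].C[OH:5]>>C[O:5][C:2](C1CC1)(C1CC1)[O:9][OH:7]`. The step drawn here, read from left to right, is an addition of the O-H bond of a single water or alcohol molecule across a carbonyl oxide, computed in the gas phase. What are the two molecules on the left? One is the carbonyl oxide, with a formal plus charge on O9 and a formal minus charge on O7. The other is methanol, where O5 carries a methyl group and H5. What stands on the right? A single molecule with no formal charges. Which bonds are new there? You find C2-O5, a new bond, and O7-H5, a new bond as well. Which bond is gone? O5-H5 breaks: H5 passes from O5 to O7. And the link between C2 and O9? C2-O9 drops to a single bond. Now count around C2 in the product: you find four single bonds, to O5, to O9 and to a carbon of each cyclopropyl ring. O5 and its methyl group form a methoxy group on C2, and O9, O7 and H5 form a hydroperoxy group on that carbon.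

The comparison is of electronic energies in the gas phase; both levels are run on one set of geometries, from B3LYP-D3(BJ)/def2-SVP; each reaction energy is taken between the separate, relaxed molecules of the two sides. At M06-2X/def2-TZVP this step's reaction energy is -42.3 kcal/mol; at ωB97M-V/def2-TZVP it is -41.6 kcal/mol: a shift of +0.7 kcal/mol. In this class, with 95 steps counted, the median shift is +1.6 kcal/mol, with eight of ten between +0.5 kcal/mol and +2.2 kcal/mol; among those counted, this step lies inside that span. For a further step of this class, the reaction energy at ωB97M-V/def2-TZVP is estimated as the one at M06-2X/def2-TZVP plus 1.6 kcal/mol, allowing 1.1 kcal/mol (how far that span reaches from its median); such a margin covers the move from one level to the other and says nothing of the error left at the second. Worked on this step, -42.3 kcal/mol plus 1.6 kcal/mol makes -40.7 kcal/mol; the calculation at ωB97M-V/def2-TZVP has -41.6 kcal/mol, a gap of 0.9 kcal/mol, inside the margin.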